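`COC(=O)C[C:5](=[CH2:8])[CH2:7][O:3][C:6](OC)=[S:2]`

I start with the bonds: S2-C8 has to form and O3-C7 has to break in `COC(=O)C[C:5](=[CH2:8])[CH2:7][O:3][C:6](OC)=[S:2]>>COC(=O)C[C:5]([CH2:8][S:2][C:6](OC)=[O:3])=[CH2:7]`. As drawn, from left to right, this step is a concerted [3,3] rearrangement of an O-allylic thiono compound to the S-allylic thiolo compound. Now I read the drawing. C6 is bonded to S2, to O3 and to a methoxy group. C5 is bonded to C7, to C8 and to a methylene joined to the ester group. The drawn structures demand more than those two bonds. S2-C6 drops to a single bond. C6-O3 rises to a double bond. C5-C8 drops to a single bond. C7-C5 rises to a double bond.

So I have questions. Do the bonds change in one stage or in several? Which bond moves first? Where on the path does the transition state lie? How high is it, and where does the step end?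

I fix my terms: charges are IAO charges and bond orders are Wiberg bond orders in the IAO basis, at B3LYP-D3(BJ)/def2-SVP. I take the path next. Along the path the bonds change in one stage. The reacting atoms form a ring at the transition state, and its shape is a chair. I want the distances. The reactant has an O3-C7 distance of 1.45 Å at the reactant end of the path. The saddle point shows S2-C8 at 2.60 Å and O3-C7 at 1.94 Å at the transition state. The product has an S2-C8 distance of 1.84 Å at the product end of the path.

How far has each bond come? S2-C8 has made 30% of its change in bond order at the transition state, and O3-C7 has made 57% of its change in bond order. I commit to the sequence: along the path S2-C8 lags behind O3-C7. The two forming and breaking bonds have made 43% of their change in bond order on average at the transition state. I can place the saddle point now: the transition state is central. At C6 the saddle point has a bond order of 1.43 for C6-O3 at the transition state and a bond order of 1.33 for S2-C6.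

What happens at the oxygen that leaves C7? O3 carries a charge of -0.30 e on O3 at the reactant end of the path and then a charge of -0.41 e on O3 at the transition state. And at the sulfur? S2 carries a charge of -0.22 e on S2 at the reactant end of the path and then a charge of -0.22 e on S2 at the transition state.

Now the energy. The level is ωB97M-V/def2-TZVP//B3LYP-D3(BJ)/def2-SVP in the gas phase and the energies are given in electronic energy, unless something else is named; a barrier is counted from the reactant at its lowest located minimum. The climb comes out as a barrier in electronic energy above the reactant at its lowest located minimum at ωB97M-V/def2-TZVP//B3LYP-D3(BJ)/def2-SVP in the gas phase that comes to 32.4 kcal/mol. The step closes with a reaction energy of -16.5 kcal/mol in electronic energy between the reactant and the product, each at its lowest located minimum at ωB97M-V/def2-TZVP//B3LYP-D3(BJ)/def2-SVP in the gas phase.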